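In the diene `CS(=O)(=O)[C:6]([CH:5]=[CH2:1])=[CH2:8]` a methylsulfonyl group sits on C6, an inner carbon of the four-carbon chain, while both ends, C1 and C8, are unsubstituted methylene carbons. In the second molecule, `O=C/[CH:9]=[CH:4]/Cl`, the double bond C9-C4 carries a formyl group on C9 and a chlorine atom on C4. The product `CS(=O)(=O)[C:6]1=[CH:5][CH2:1][C@@H:9](C=O)[C@H:4](Cl)[CH2:8]1` is a six-membered carbocycle. Reading from one side of the equation to the other, two bonds form: C1-C9 is a new bond, and C8-C4 is a new bond. C1-C5 drops to a single bond, C6-C8 drops to a single bond, and C9-C4 drops to a single bond, whereas C5-C6 rises to a double bond. The formyl-bearing carbon is thus joined to the diene end remote from the sulfonyl group, and the chlorine-bearing carbon to the end next to it. At the saddle point the reacting atoms form a ring of six atoms, the diene is s-cis, and the approach is exo. All stationary points were optimised at B3LYP-D3(BJ)/def2-SVP in the gas phase; every other level enters as a single point on those structures. How high is the barrier, and how does the number depend on the level that is named with it? A convention comes ahead of any energy: what follows is electronic energy at B3LYP-D3(BJ)/def2-SVP in the gas phase wherever nothing else is named, with each barrier counted from the separated molecules. For this saddle point the calculation finds a barrier in electronic energy above the separated molecules at B3LYP-D3(BJ)/def2-SVP in the gas phase that comes to 9.6 kcal/mol. The ring closure has a reaction energy in electronic energy between the separate, relaxed molecules of the two sides at B3LYP-D3(BJ)/def2-SVP in the gas phase that comes to -49.4 kcal/mol. What do the other basis sets give with the same functional and dispersion term? One of them yields a barrier in electronic energy above the separated molecules at B3LYP-D3(BJ)/6-31G(d)//B3LYP-D3(BJ)/def2-SVP in the gas phase that comes to 10.0 kcal/mol. As for the difference, set against B3LYP-D3(BJ)/def2-SVP, B3LYP-D3(BJ)/6-31G(d)//B3LYP-D3(BJ)/def2-SVP moves the barrier, counted from the separated molecules, by 0.4 kcal/mol, which counts as about the same, both in electronic energy in the gas phase. The triple-zeta single point has a barrier in electronic energy above the separated molecules at B3LYP-D3(BJ)/def2-TZVP//B3LYP-D3(BJ)/def2-SVP in the gas phase that comes to 14.3 kcal/mol. Here, set against B3LYP-D3(BJ)/def2-SVP, B3LYP-D3(BJ)/def2-TZVP//B3LYP-D3(BJ)/def2-SVP raises the barrier, counted from the separated molecules, by 4.7 kcal/mol, both in electronic energy in the gas phase. The next single point on these structures comes out with a barrier in electronic energy above the separated molecules at B3LYP/6-31G(d)//B3LYP-D3(BJ)/def2-SVP in the gas phase that comes to 21.0 kcal/mol. In this case, set against B3LYP-D3(BJ)/def2-SVP, B3LYP/6-31G(d)//B3LYP-D3(BJ)/def2-SVP raises the barrier, counted from the separated molecules, by 11.4 kcal/mol, both in electronic energy in the gas phase. Two further levels keep the basis set of the geometry. For one of them, set against B3LYP-D3(BJ)/def2-SVP, PBE0-D3(BJ)/def2-SVP//B3LYP-D3(BJ)/def2-SVP lowers the barrier, counted from the separated molecules, by 1.8 kcal/mol, both in electronic energy in the gas phase. For the other, set against B3LYP-D3(BJ)/def2-SVP, ωB97X-D/def2-SVP//B3LYP-D3(BJ)/def2-SVP raises the barrier, counted from the separated molecules, by 5.0 kcal/mol, both in electronic energy in the gas phase.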